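`N#C[c:5]1[cH:8][cH:2]o[cH:4]1.c1csc([CH:1]=[O:7])c1>>N#C[C:5]1=[CH:8][C@H:2]2O[C@@H:4]1[O:7][C@@H:1]2c1cccs1`

`CO[c:5]1[cH:8][cH:2]o[cH:4]1.c1csc([CH:1]=[O:7])c1>>CO[C:5]1=[CH:8][C@@H:2]2O[C@H:4]1[O:7][C@H:1]2c1cccs1`

Taken from left to right as drawn, the one reaction is a hetero-Diels-Alder reaction of a diene with a heterodienophile and so is the other.

The cyano member and the methoxy member start from the same aldehyde: a thiophene ring carrying the formyl carbon C1 with its oxygen O7. Beside it on the left-hand side stands a furan ring, with C2 and C4 as the two carbons bonded to the ring oxygen and C8 and C5 as the other two. On the right-hand side of each reaction stands one bridged bicycle. It has two new bonds that the left-hand side lacks: C2-C1 and C4-O7. They close a six-membered ring of C2, C8, C5, C4, O7 and C1, with the furan oxygen as a one-atom bridge between C2 and C4. No link between two atoms is gone, but three double bonds are: C1-O7 drops to a single bond, and so do C2-C8 and C5-C4, while C8-C5 rises to a double bond. The one change between the members is the group on C5: a cyano group in the cyano member, a methoxy group in the methoxy member. On both sides it sits on C5, an atom of the new double bond and next to C4, which carries the new bond to O7; C8 stands between C5 and C2.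

Lower means further towards the negative; at 1.0 kcal/mol or less apart, two reaction energies are too close to call; at neither level is a structure relaxed again: reactants and products stand as optimised at B3LYP-D3(BJ)/def2-SVP; a reaction energy is, for both members, the difference between the separate, relaxed molecules of the two sides, left-hand side subtracted from right-hand side; the reaction energies compared are electronic ones, for the gas phase.

The cyano member's reaction energy at M06-2X/def2-TZVP amounts to 7.7 kcal/mol, the methoxy member's to 1.4 kcal/mol; the two differ by 6.3 kcal/mol, with the methoxy member the lower.

For the reaction energy at ωB97M-V/def2-TZVP the calculation returns 5.8 kcal/mol for the cyano member and -0.6 kcal/mol for the methoxy member: the methoxy member is lower in reaction energy by 6.4 kcal/mol.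

The difference, the methoxy member's reaction energy less the cyano member's, is itself a reaction energy: that of a formal exchange, the methoxy member's reaction run forwards and the cyano member's run backwards.

From M06-2X/def2-TZVP to ωB97M-V/def2-TZVP, -1.9 kcal/mol is the shift of the cyano member's reaction energy and -2.0 kcal/mol that of the methoxy member's; the difference was -6.3 kcal/mol and becomes -6.4 kcal/mol: a change of 0.1 kcal/mol.

The count for this class covers 527 pairs built from 530 reactions: 0.2 kcal/mol is the median size of a difference's change, 0.7 kcal/mol that of a reaction energy's shift; in eight pairs out of ten the change is 0.5 kcal/mol or less; a lower member is named at M06-2X/def2-TZVP in 373 pairs; at ωB97M-V/def2-TZVP that member stays lower in 354, gives way in none, and the call is too close in 19; this pair was itself counted.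

For one more pair from the class, the difference at M06-2X/def2-TZVP serves as the estimate at ωB97M-V/def2-TZVP, to within 0.5 kcal/mol eight times out of ten; the ranking is kept in 354 of 373 ranked pairs; single reaction energies are shifted at least twice as much, 0.7 kcal/mol against 0.2 kcal/mol in the median; whether either level is right in itself, these counts do not say.

The rule, applied to this pair, misses by 0.1 kcal/mol, within the 0.5 kcal/mol allowed; and the methoxy member keeps the lower reaction energy from M06-2X/def2-TZVP to ωB97M-V/def2-TZVP.

How often such an estimate holds was counted on some computed cases of the class; for further cases it may hold less often.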